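`Cl[C:6]#[N+:3][O-:2].C=CC(=O)OC[CH:7]=[CH2:4]`

The bonds that change here lie in a ring of five reacting atoms: O2, N3 and C6 from one partner, C7 and C4 from the other. The three-atom partner is `Cl[C:6]#[N+:3][O-:2]`, a chain in which O2 carries the formal negative charge, N3 the positive one, and C6 bears the chlorine. The two-atom partner is the allyl end of `C=CC(=O)OC[CH:7]=[CH2:4]`. This ester holds two carbon-carbon double bonds, one next to the carbonyl group and one in the allyl group beyond the ester oxygen. The labels sit on the allyl one, where C7 is the inner carbon, joined to the methylene group on oxygen, and C4 is the terminal methylene end.

The product `C=CC(=O)OC[C@@H:7]1[C:6](Cl)=[N:3][O:2][CH2:4]1` tells what has to happen. C6-C7 forms and O2-C4 forms, and these two new bonds close the ring. The triple bond C6-N3 drops to a double bond. The double bond C7-C4 drops to a single bond. The acrylate part of the ester is drawn the same on both sides of the arrow, and so is the chlorine on C6.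

For someone planning this cycloaddition the open questions are practical ones. How high is the climb? Where on the path does the top lie? How do the two new bonds stand along the way, and does an intermediate show up between them?

Two conventions are needed for what comes: energies are given in electronic energy at B3LYP-D3(BJ)/def2-SVP in the gas phase, unless something else is named, and a barrier is counted from the complex of the two partners. Also, the bond orders are of Wiberg's kind, in the IAO basis and the charges are IAO charges.

On the matter of an intermediate, the path runs in one stage. As for the top of the hill, the transition state comes at 31% of the stretch of the path in which the bonds change, and judged by how far the bond changes have come, the transition state is early.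

How much energy does that top cost? The calculation finds a 12.2 kcal/mol barrier in electronic energy above the complex of the two partners at B3LYP-D3(BJ)/def2-SVP in the gas phase. A single-point energy on the same geometry yields a 15.2 kcal/mol barrier in electronic energy above the complex of the two partners at ωB97M-V/def2-TZVP//B3LYP-D3(BJ)/def2-SVP in the gas phase.

Now walk along the path past the top and watch the two gaps, the one between C6 and C7 and the one between O2 and C4. In the middle of the stretch, at 50% of the stretch of the path in which the bonds change the electronic energy at B3LYP-D3(BJ)/def2-SVP in the gas phase is 8.3 kcal/mol above the complex of the two partners, with C6-C7 at 2.08 Å (bond order 0.50), O2-C4 at 2.16 Å (0.41). The progress of each new bond can be pinned down separately: C6-C7 is half changed at 49% of the stretch of the path in which the bonds change, and O2-C4 is half changed at 55% of that stretch.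

What remains to look at is the closed ring itself, with both contacts turned into ring bonds and C7 now a stereocentre carrying the side chain with the ester. What do the two new bonds look like there, and where does the energy end up? In the computed path, at 100% of the stretch of the path in which the bonds change the electronic energy at B3LYP-D3(BJ)/def2-SVP in the gas phase is 36.2 kcal/mol below the complex of the two partners, with C6-C7 at 1.59 Å (bond order 0.94), O2-C4 at 1.59 Å (0.87).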